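Exam question: in the reaction `N#Cc1cccc(-[c:11]2[n:10][n:6][cH:2][n:1][n:8]2)c1.C/[CH:7]=[CH:3]\C=O>>C[C@H:7]1[C@@H:2]2[N:6]=[N:10][C@@:11](c3cccc(C#N)c3)([N:8]=[N:1]2)[C@H:3]1C=O`, which bonds change, where does the transition state lie, and how high is the barrier?

Answer. C11 carries the cyanophenyl group, and C2 carries a hydrogen. These two carbons sit in one ring, linked through N10 and N6 on one side and through N8 and N1 on the other. In the partner, C3 is joined to C7 by a double bond. C3 bears the aldehyde group and C7 bears the methyl group. Two bonds form, C11-C3 and C2-C7. C3-C7 drops to a single bond. N10-N6 rises to a double bond, and N8-N1 rises to a double bond. The ring carbons C11 and C2 end up bridged by C3 and C7. As drawn, from left to right, this step is a Diels-Alder reaction of an azine with an alkene or allene.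

From the structures one would expect a weak electronic match. The forecaster reasoned that the aldehyde group would draw electrons from the alkene and that the ring was electron-poor already. The methyl group on C7 and the cyanophenyl group on C11 should help somewhat. The forecaster expected a barrier above the complex that would carry the cost of this weak match. The forecaster mistook C7 for the nucleophilic end of the alkene, though as the β carbon of an enal it is the electrophilic end. On that mistaken premise, C2-C7, at the unsubstituted ring carbon, should form before C11-C3. It expected C11-C3 to trail for want of room between the aryl group and the aldehyde group. The forecaster expected the transition state to lie central on the path, with the exothermic drive toward the adduct and the mismatched electronics pulling against each other. It expected a concerted path through a single transition state.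

Now the path, from the reactant end. The setting, unless another is named: electronic energy, B3LYP-D3(BJ)/def2-SVP, the gas phase, with a barrier measured from the complex of the two partners. By bond order is meant the Wiberg bond order in the IAO basis. The pairs to watch are C11 with C3 and C2 with C7. 2% into the stretch of the path in which the bonds change, the electronic energy at B3LYP-D3(BJ)/def2-SVP in the gas phase stands at 7.5 kcal/mol above the complex of the two partners; C11-C3 is 2.71 Å long (bond order 0.04), C2-C7 is 2.59 Å long (0.06).

Where does the transition state lie? The transition state is reached at 52% of the stretch of the path in which the bonds change. The blind forecast that the transition state would be central holds: judged by how far the bond changes have come at the transition state, 42% on average (under 40% early, over 60% late), the transition state is central; the per cent of the stretch says where it lies on the way, which is another measure.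

How high is the barrier? The calculation gives a 21.4 kcal/mol barrier at ωB97M-V/def2-TZVP//B3LYP-D3(BJ)/def2-SVP in the gas phase, in electronic energy, above the complex of the two partners. Beside it stands a 20.2 kcal/mol barrier at B3LYP-D3(BJ)/def2-SVP in the gas phase, in electronic energy, above the complex of the two partners. The blind forecast of 15.0 kcal/mol for the barrier in electronic energy above the complex of the two partners at B3LYP-D3(BJ)/def2-SVP in the gas phase proved 5.2 kcal/mol too low.

On the sequence of the two new bonds, the blind forecast that C2-C7 would change before C11-C3 along the path has the numbers leaning in its favour: they put C2-C7 ahead, though not by enough on every measure for a firm call. For the profile as a whole, the forecast that the path would run in one stage holds: the path runs in one stage.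

The closing look goes to C11-C3 and C2-C7. 98% into the stretch of the path in which the bonds change, the electronic energy at B3LYP-D3(BJ)/def2-SVP in the gas phase stands at 2.1 kcal/mol above the complex of the two partners; C11-C3 is 1.73 Å long (bond order 0.81), C2-C7 is 1.58 Å long (0.91). The point at 98% of that stretch is not the path's end: its energy stands 5.5 kcal/mol above the minimum at the product end of the path. The step has a reaction energy of -3.4 kcal/mol at B3LYP-D3(BJ)/def2-SVP in the gas phase, in electronic energy, between the minima at the two ends of the path. For steps of this kind the more reliable ωB97M-V/def2-TZVP puts the reaction energy about 6 kcal/mol lower than B3LYP-D3(BJ)/def2-SVP does, which would make it about -9 kcal/mol for this step.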